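On the ring of `C[Si](C)(C)C[C:8]1=[C:1](C)[CH2:3][C:9](=[O:4])[CH2:7]1`, C8 carries a trimethylsilylmethyl group and C1 carries a methyl group, and these two carbons share the ring's one carbon-carbon double bond. The ring has five atoms: C8, C1, C3, C9 and C7. C3 and C7 are plain methylene groups, each with two hydrogens and no substituent. Between them stands C9, the carbonyl carbon, with O4 as its oxygen. So the ketone carbon has a methylene group on either side, and each methylene group has an alkene carbon as its other neighbour. The two sides of the ring differ in one respect: C3 has the methyl-bearing C1 next to it, and C7 has C8, with its silicon-containing side chain. The silicon stands one carbon away from C8 and is bonded to no ring atom.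

The step as drawn is `C[Si](C)(C)C[C:8]1=[C:1](C)[CH2:3][C:9](=[O:4])[CH2:7]1>>C[Si](C)(C)C[C:8]([C:1](C)=[CH2:3])=[CH2:7].[C-:9]#[O+:4]`. C9 leaves the ring with O4 as carbon monoxide, and what remains is an open chain of four carbons: C7, C8, C1 and C3. Both ring bonds at C9 go: C7-C9 breaks and C3-C9 breaks. The two methylene carbons then find new partners inside the chain: C7-C8 rises to a double bond and C1-C3 rises to a double bond, while C8-C1 drops to a single bond. C9-O4, a double bond in the ketone, ends as the triple bond of carbon monoxide. The product chain is a diene with a methylene group at each end, the methyl group on C1 and the trimethylsilylmethyl group on C8. How high is the barrier for this one step?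

Energies are electronic, at B3LYP-D3(BJ)/def2-SVP; the barrier is counted from the minimum at the reactant end of the path; each number in a solvent rests on single points at the gas-phase geometries and is set against the gas phase; 0.5 kcal/mol or less counts as about the same. The calculation finds a barrier of 55.4 kcal/mol in the gas phase for this loss of carbon monoxide. The conductor-like model raises the barrier by 2.4 kcal/mol in acetonitrile and raises it by 1.3 kcal/mol in toluene. SMD raises the barrier by 4.3 kcal/mol in acetonitrile and raises it by 3.6 kcal/mol in toluene. Between the conductor-like model and SMD the barrier differs most for toluene: by 2.3 kcal/mol, SMD's being the higher. The charges are IAO charges. The labelled atoms are the ring carbons C8, C1, C3, C9 and C7 and the oxygen O4, where C7-C9 and C3-C9 break, C7-C8 and C1-C3 rise to double bonds, C8-C1 drops to a single bond and C9-O4 ends as a triple bond. The labelled atoms bear 0.38 e less charge, whatever its sign, at the transition state than at the reactant end of the path. In every 100 steps computed alike whose labelled atoms bear over 0.10 e less charge, signs aside, at the transition state, acetonitrile in the conductor-like model lowers the barrier in 31, raises it in 34 and leaves it about the same in 35: this step belongs to the 34 with the higher barrier; in SMD acetonitrile raises this step's barrier.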